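`C[C:5](Cc1ccco1)=[O+:7][BH3-:6]`

What sits at C5? A methyl group and a methylene group that carries a furan ring, bonded at the ring carbon next to the ring oxygen, and you can read both off the left side of the step: `C[C:5](Cc1ccco1)=[O+:7][BH3-:6]>>C[C@H:5](Cc1ccco1)[O:7][BH2:6]`. The step drawn here, read from left to right, is a hydride shift from boron to carbon in the Lewis adduct of a borane and a carbonyl compound. Now take the left side on its own. What is it? A ketone whose carbonyl oxygen, O7, is bonded to boron: C5 is double-bonded to O7, O7 is bonded to B6, and B6 carries three hydrogens, H6 among them. You see a formal plus charge on O7 and a formal minus charge on B6. And the right side? It is a neutral alkoxyborane, with O7 between C5 and B6 and two hydrogens on B6. Both formal charges are gone. Which bonds differ? H6-C5 forms, and you find it new on the product side. B6-H6 breaks. C5-O7 drops to a single bond. What does that mean for C5? It carries four different partners on the right: H6, O7, the methyl group and the methylene group, and the product is drawn with one defined configuration at that centre. All energies are electronic energies in the gas phase; reaction energies are differences between the reactant and the product, each at its lowest located minimum; the geometries come from B3LYP-D3(BJ)/def2-SVP and stay the same at both levels. This step's reaction energy reads -36.9 kcal/mol at M06-2X/def2-TZVP and -34.4 kcal/mol at ωB97M-V/def2-TZVP, a shift of +2.5 kcal/mol. In this class, with 253 steps counted, the shift has a median of +2.2 kcal/mol, eight of ten from +1.8 kcal/mol to +2.6 kcal/mol; this step is among those counted and lies inside that span. As to a further step of the class, its reaction energy at M06-2X/def2-TZVP plus 2.2 kcal/mol stands for the one at ωB97M-V/def2-TZVP, with a margin of 0.4 kcal/mol, as far as that span reaches from the median; the margin is on the shift between the two levels alone, not on how accurate either level is. Worked on this step, -36.9 kcal/mol plus 2.2 kcal/mol makes -34.7 kcal/mol; at ωB97M-V/def2-TZVP the calculation gives -34.4 kcal/mol, 0.3 kcal/mol away, inside the margin.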